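On seeing `Cn1c(cnc1-c1nnc(SC[C:5]#[CH:4])s1)[N+]([O-])=O.C1CCCC(C1)[N:1]=[N+:6]=[N-:7]>>c1(-c2nnc(SC[c:5]3[cH:4][n:7][n:6][n:1]3C3CCCCC3)s2)n(C)c(cn1)[N+]([O-])=O` the forecaster reasoned that the methylene group should insulate the alkyne from the electron-poor heteroaryl system. In kind, the step is a cycloaddition of an azide to a terminal alkyne that gives the 1,5-triazole. The forecaster was given the drawings, the changing bonds, the method and the questions, and no number.

In the substrate, the alkyne C4-C5 carries a hydrogen on C4 and a methylene group on C5, and that methylene group is joined through sulfur to a thiadiazole ring. The thiadiazole bears a nitroimidazole with a methyl group on a ring nitrogen. In the azide, N1 carries the cyclohexyl group, N6 is the central nitrogen and N7 the terminal one. The new bonds C4-N7 and C5-N1 form in the same step, and in the product they close a triazole ring with the cyclohexyl group on N1 and the methylene group on C5.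

The forecaster judged that the sulfur and the thiadiazole could exert only a modest inductive pull. The barrier should therefore stay close to that of an ordinary unactivated alkyne and azide pair. The forecaster reasoned that the main cost would be the bending of both partners toward their product geometries, with only partial repayment from orbital interaction. The azide should lie against the polar nitroimidazole and thiadiazole rings in the reactants. The forecaster argued that some of this attraction would be lost at the transition state and would raise the barrier slightly. The forecaster expected a further small penalty from the cyclohexyl group next to the substituted alkyne carbon. The contact between the cyclohexyl-bearing N1 and the substituted C5 should be the less advanced of the two. The bond from N7 to the open terminal C4 should be the more advanced.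

Behind structures and energies stands a neural network potential, OrbMol v2. The potential mimics ωB97M-V/def2-TZVPD. A small network trained on similar steps at the potential's target DFT level corrected geometries and energies alike. Throughout, gas-phase electronic energy is meant, counted from the two partners' complex. The calculation puts the step at an activation barrier of 27.8 kcal/mol. The blind guess of 22.0 kcal/mol for the barrier proved 5.8 kcal/mol too low. The step as a whole carries a -61.8 kcal/mol reaction energy between the path's two minima. The start is one located arrangement of the partners, in one conformer, which need not be the lowest.

For the bonds and the two partners, charges and Wiberg bond orders were taken from GFN2-xTB. The substrate has given up electron density at the saddle point, and the cyclohexyl azide has taken up electron density at the transition state. The two forming bonds show a bond order of 0.36 for C4-N7 at the saddle point and a bond order of 0.25 for C5-N1. The alkyne bond and the two azide bonds carry a bond order of 2.51 for C4-C5, a bond order of 1.49 for N1-N6 and a bond order of 2.01 for N6-N7. Distances come next: the terminal carbon has C4-N7 of length 2.00 Å at the saddle point. The guess of 2.04 Å for C4-N7 proved 0.04 Å too long. The substituted carbon has a C5-N1 distance of 2.21 Å in the transition structure. The guess of 2.24 Å for C5-N1 ended up 0.03 Å too long.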